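Here is today's step: `[CH:9]#[N+:5][O-:8].FC(F)(F)[N:3]=[CH2:4]>>FC(F)(F)[N:3]1[CH:9]=[N:5][O:8][CH2:4]1`. The step drawn here, read from left to right, is a 1,3-dipolar cycloaddition of a nitrile oxide to an imine. Which bonds have to be made? C9-N3 and O8-C4, both new on the product side. And which are gone? No atom pair comes apart here; what you lose is multiple bonding. C9-N5 is drawn triple on the left and double on the right, and N3-C4 drops to a single bond. What are the two molecules on the left? The nitrile oxide is the chain C9, N5, O8, with one hydrogen on C9, a formal positive charge on N5 and a formal negative charge on O8. The imine has its double bond between N3 and C4; N3 carries the trifluoromethyl group, and C4 is a methylene end. What do you get on the right? One neutral molecule, a five-membered ring running N3, C9, N5, O8, C4. A reaction energy is the difference between the separate, relaxed molecules of the two sides; the energies are electronic, in the gas phase; only the level of the energy changes: the geometries are those of B3LYP-D3(BJ)/def2-SVP. From B3LYP/def2-SVP to B3LYP-D3(BJ)/def2-SVP this step's reaction energy goes from -35.8 kcal/mol to -39.9 kcal/mol; the shift is -4.1 kcal/mol. For this class (74 counted steps), the shift has its median at -7.3 kcal/mol; -8.3 kcal/mol to -5.7 kcal/mol holds eight of ten; among those counted, this step lies over that span. With a further step of this class in hand, the estimate of the reaction energy at B3LYP-D3(BJ)/def2-SVP is the value at B3LYP/def2-SVP less 7.3 kcal/mol, allowing 1.6 kcal/mol (how far the span above reaches from its median); the margin is on the shift between the two levels alone, not on how accurate either level is. This step by the rule: -35.8 kcal/mol less 7.3 kcal/mol comes to -43.1 kcal/mol, where B3LYP-D3(BJ)/def2-SVP gives -39.9 kcal/mol, a gap of 3.2 kcal/mol, outside the margin.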